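The step as drawn is `CC[C:1]#[N+:6][O-:8].O=C1C=C(Cl)C(=O)[CH:7]=[CH:2]1>>CC[C:1]1=[N:6][O:8][C@H:2]2C(=O)C=C(Cl)C(=O)[C@@H:7]12`. The step drawn here, read from left to right, is a 1,3-dipolar cycloaddition of a nitrile oxide to an alkene. Two bonds have to be made, C1-C7 and O8-C2, and no bond is severed outright. The partner that supplies C1, N6 and O8 is `CC[C:1]#[N+:6][O-:8]`, a three-atom chain with an ethyl group on C1. As drawn, C1 is joined to N6 by a triple bond, N6 carries a formal positive charge, and O8, bound to N6 by a single bond, carries a formal negative charge and is terminal. The other partner is `O=C1[CH:2]=[CH:7]C(=O)C(Cl)=C1`, a chlorinated para-benzoquinone: a six-membered carbon ring with two carbonyl groups opposite each other and two carbon-carbon double bonds. The alkene that reacts is C7-C2, and each of its carbons bears one hydrogen and is bonded to a carbonyl carbon. The chlorine stands on the other ring double bond, on the carbon directly bonded to the carbonyl carbon that neighbours C7. That second double bond and both carbonyl groups are drawn unchanged on the two sides of the arrow. At the saddle point the reacting atoms form a ring of five atoms. The product has a new ring through C1, N6, O8, C2 and C7, which shares C7-C2 with the six-membered ring. In it, C1-N6 is a double bond, C7-C2 is a single bond and the formal charges are gone. C2 now bears O8 and its hydrogen, C7 bears C1 and its hydrogen, and both are stereocentres. On geometries from B3LYP-D3(BJ)/def2-SVP throughout: electronic energies in the gas phase, with barriers from the complex of the two partners. Counted from the separated molecules this step's barrier at B3LYP/def2-SVP is 10.9 kcal/mol: the two first bind to a complex 4.3 kcal/mol below them, and it is from that complex that the climb to the saddle point starts; so the barriers here count from it. Keep basis-set superposition in mind: with a double-zeta basis, partners that sit close use each other's basis functions, so the complex and the saddle point both come out a few kcal/mol too low relative to the separated molecules. The barrier of this step: 15.2 kcal/mol at B3LYP/def2-SVP; 13.6 kcal/mol at B3LYP-D3(BJ)/def2-SVP; the move, -1.6 kcal/mol. Its class, 1,474 steps computed alike, has a median of -2.3 kcal/mol for that change, with eight of ten from -3.4 kcal/mol to -1.2 kcal/mol: this step lies inside that span. In eight of ten or more of these steps the class's median, added to the barrier at B3LYP/def2-SVP, gave the barrier at B3LYP-D3(BJ)/def2-SVP to within 1.1 kcal/mol: on a next step of the class computed alike allow for that much. For this step too the sum came within the allowance: 12.9 kcal/mol, 0.7 kcal/mol from its barrier at B3LYP-D3(BJ)/def2-SVP; with nothing added the two barriers lie 1.6 kcal/mol apart; this step is itself among the 1,474 steps counted.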